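The forecaster had the two drawn structures, the list of bonds that change, and the method and medium to aim at. It had no energy, no length and no bond order from the calculation.

What the drawings show is quickly told: partner A is `N=[C:6]=[O:3]`, which bears O3 and C6, and partner B is `C[C:2]([NH2:1])=O`, which bears N1 and C2. The product is `[H]/N=[C:6](/[NH2:1])[O:3][C:2](C)=O`. To get there, C6-N1 forms and C2-O3 forms, while C2-N1 breaks. The acetyl group therefore moves from nitrogen to oxygen, and the amino group ends up on the carbon that used to sit in the middle of the cumulated double bonds. The four atoms N1, C6, O3 and C2 make up a ring of four in the transition state.

From these structures the forecaster reasoned toward the height of the climb. It thought that the amide nitrogen should be a weak nucleophile, since its lone pair would be shared with the acetyl carbonyl. It judged that the central carbon of the other molecule should take an attack readily, but it thought that the oxygen next to it would be a poor nucleophile toward the acetyl carbon. The forecaster pictured the acetyl carbon held partly by both heteroatoms inside a small ring. It also reasoned that an isolated pair of molecules would get no help from a proton relay or from surroundings. The barrier was expected to reflect all of this.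

On geometry, the forecaster held that the handover of the acetyl carbon between nitrogen and oxygen should be roughly balanced. The old bond was expected to be stretched beyond an ordinary amide length, and the new bond was expected to be of comparable length. The forecaster assumed that making and breaking at the acetyl carbon would run nearly in parallel and that the reaction energy would be small, so it expected a saddle point in the middle of the path.

Now the calculation, starting with the geometry. The saddle point shows 1.50 Å for C6-N1 and 1.87 Å for C2-O3 and 1.74 Å for C2-N1 at the transition state. For reference, the path has C2-N1 measuring 1.37 Å at the reactant end of the path and C2-O3 measuring 1.36 Å at the product end of the path. To put these lengths into bonding terms, the bond orders are of Wiberg's kind, in the IAO basis and the charges are IAO charges, at B3LYP-D3(BJ)/def2-SVP. By that count, C6-N1 has covered 71% of the way to its product bond order at the transition state, and C2-O3 has covered 36% of the way to its product bond order. For the old amide bond, C2-N1 has covered 52% of the way to its product bond order. Over the whole set, on average the three forming and breaking bonds stand at 53% of their change in bond order.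

The motion across the top is described by a single imaginary frequency of 329i cm-1. Within that motion, C2-O3 makes up 50% of the stretching of the three forming and breaking bonds in the imaginary mode, and C2-N1 makes up 46% of the stretching of the three forming and breaking bonds in the imaginary mode.

For the energies, the level is ωB97M-V/def2-TZVP//B3LYP-D3(BJ)/def2-SVP in the gas phase and the energies are given in electronic energy, unless something else is named; a barrier is counted from the separated molecules. The calculation gives a barrier of 36.3 kcal/mol in electronic energy above the separated molecules at ωB97M-V/def2-TZVP//B3LYP-D3(BJ)/def2-SVP in the gas phase.

That leaves the verdicts, one at a time. On the height: the blind forecast of 38.0 kcal/mol for the barrier in electronic energy above the separated molecules at ωB97M-V/def2-TZVP//B3LYP-D3(BJ)/def2-SVP in the gas phase came out 1.7 kcal/mol too high, which counts as a hit. On the new bond to the acetyl carbon: the blind forecast of 1.80 Å for C2-O3 at the transition state came out 0.07 Å too short, which counts as a hit. On the old amide bond: the forecast of 1.85 Å for C2-N1 came out 0.11 Å too long, which counts as a hit. On the place of the saddle point along the path: the blind forecast that the transition state would be central holds: this is a central transition state.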